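`C[CH:6]=[N+:3]=[N-:1].N#C[C:8]1=[CH:9]CCC1`

The bonds of this step change inside a ring of five reacting atoms, C6, N3, N1, C8 and C9, in `C[CH:6]=[N+:3]=[N-:1].N#C[C:8]1=[CH:9]CCC1>>C[C@@H:6]1[N:3]=[N:1][C@@:8]2(C#N)CCC[C@@H:9]12`. As drawn, from left to right, this step is a 1,3-dipolar cycloaddition of a diazo compound to an alkene. In `C[CH:6]=[N+:3]=[N-:1]` the methyl group stands on C6, and N1 is the terminal nitrogen of the chain that runs from C6 through N3. In `N#C[C:8]1=[CH:9]CCC1` the cyano group stands on C8, C9 carries a hydrogen, and the double bond C9-C8 lies in a carbocycle of five atoms. Two bonds form, C6-C9 and N1-C8; C9-C8 drops to a single bond, and so does C6-N3. How high is the saddle point between these structures? From which starting point is that height taken, and what becomes of the number when the geometries stay as they are and the energy is evaluated anew?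

For all that comes next, energies are given in electronic energy at ωB97M-V/def2-TZVP//B3LYP-D3(BJ)/def2-SVP in the gas phase, unless something else is named, and a barrier is counted from the separated molecules. The calculation gives a barrier in electronic energy above the separated molecules at ωB97M-V/def2-TZVP//B3LYP-D3(BJ)/def2-SVP in the gas phase that comes to 10.1 kcal/mol.

Two molecules at infinite distance are one possible starting point. The count can also begin elsewhere. The same saddle point carries a barrier in electronic energy above the complex of the two partners at ωB97M-V/def2-TZVP//B3LYP-D3(BJ)/def2-SVP in the gas phase that comes to 15.0 kcal/mol. How far apart do the two starting points lie on the level of the geometries themselves? Counted from the complex of the two partners the barrier in electronic energy at B3LYP-D3(BJ)/def2-SVP in the gas phase is 6.5 kcal/mol higher than counted from the separated molecules. Keep basis-set superposition in mind: with a double-zeta basis, partners that sit close use each other's basis functions, so the complex and the saddle point both come out a few kcal/mol too low relative to the separated molecules.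

What does the barrier become when the structures stay fixed and the energy alone is evaluated anew? On the geometries optimised at B3LYP-D3(BJ)/def2-SVP, the saddle point's and those of the minima on both sides, the barrier in electronic energy above the separated molecules in the gas phase comes to 6.6 kcal/mol at B3LYP-D3(BJ)/def2-SVP, 5.6 kcal/mol at B3LYP-D3(BJ)/6-31G(d), 9.2 kcal/mol at B3LYP-D3(BJ)/def2-TZVP, 9.4 kcal/mol at ωB97X-D/def2-SVP and 10.1 kcal/mol at ωB97M-V/def2-TZVP. Two of these values can each be set against the level of the geometries. In the first comparison, in electronic energy in the gas phase, the change from B3LYP-D3(BJ)/def2-SVP to B3LYP-D3(BJ)/def2-TZVP//B3LYP-D3(BJ)/def2-SVP raises the barrier, counted from the separated molecules, by 2.6 kcal/mol. In the second comparison, in electronic energy in the gas phase, the change from B3LYP-D3(BJ)/def2-SVP to ωB97X-D/def2-SVP//B3LYP-D3(BJ)/def2-SVP raises the barrier, counted from the separated molecules, by 2.8 kcal/mol.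

The step ends in `C[C@@H:6]1[N:3]=[N:1][C@@:8]2(C#N)CCC[C@@H:9]12`, where C6, N3, N1, C8 and C9 form a closed ring fused to the carbocycle. For this step the calculation returns a reaction energy of -25.5 kcal/mol in electronic energy between the minima at the two ends of the path at B3LYP-D3(BJ)/def2-SVP in the gas phase. The same two minima carry a reaction energy of -34.5 kcal/mol in electronic energy between the minima at the two ends of the path at ωB97M-V/def2-TZVP//B3LYP-D3(BJ)/def2-SVP in the gas phase.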